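`[BH3-:3][NH3+:1].COC[C:8](c1cccc(Cl)c1)=[O:4]>>[BH2:3][NH2:1].COC[C@H:8](c1cccc(Cl)c1)[OH:4]`

`[BH3-:3][NH3+:1].COC[C:8](c1ccncc1)=[O:4]>>[BH2:3][NH2:1].COC[C@@H:8](c1ccncc1)[OH:4]`

One class holds both reactions shown: taken from left to right as drawn, either one is a transfer of two hydrogens from an amine borane to a carbonyl group.

Both the 3-chlorophenyl member and the 4-pyridyl member have the same amine borane on the left-hand side, with B3 bonded to N1, and beside it a ketone whose carbonyl carbon C8 carries O4, a methoxymethyl group and a six-membered ring. The formal charges on B3 and N1 stand on the left-hand side alone: on the right-hand side these two atoms form a neutral molecule in which each carries two hydrogens, and beside it stands a secondary alcohol with its hydroxyl group on C8, which now bears four different groups. In both members the right-hand side has two bonds that the left-hand side has not, H1-O4 and H3-C8, and two are gone, H1-N1 and B3-H3. C8-O4 drops to a single bond. The one group that is changed is the ring. In the 3-chlorophenyl member it is a benzene ring with chlorine meta to the ring carbon bonded to C8; in the 4-pyridyl member it is a pyridine ring whose nitrogen stands para to that carbon. On each side of both reactions the ring sits directly on C8, an atom whose bonds change, while B3 and N1 belong to the other molecule.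

Gas phase and electronic energy are common to the four reaction energies; reactants and products keep the structures optimised at B3LYP-D3(BJ)/def2-SVP, at whichever level their energy is computed; lower means further towards the negative; at 1.0 kcal/mol or less apart, two reaction energies are too close to call; one definition serves both members: right-hand side less left-hand side, taken between the separate, relaxed molecules of the two sides.

The reaction energies at B3LYP-D3(BJ)/def2-SVP are -20.1 kcal/mol (the 3-chlorophenyl member) and -21.5 kcal/mol (the 4-pyridyl member), so that the 4-pyridyl member lies 1.4 kcal/mol lower.

At B3LYP-D3(BJ)/def2-TZVP the 3-chlorophenyl member shows a reaction energy of -21.3 kcal/mol, the 4-pyridyl member one of -22.7 kcal/mol: the 4-pyridyl member is lower in reaction energy by 1.4 kcal/mol.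

Run the 4-pyridyl member's reaction forwards and the 3-chlorophenyl member's backwards, on paper: the energy of that exchange is the 4-pyridyl member's reaction energy less the 3-chlorophenyl member's.

The step from B3LYP-D3(BJ)/def2-SVP to B3LYP-D3(BJ)/def2-TZVP changes the reaction energy of the 3-chlorophenyl member by -1.2 kcal/mol and that of the 4-pyridyl member by -1.2 kcal/mol: the difference stays at -1.4 kcal/mol, the same to the tenth.

In this class, where 275 pairs of 255 reactions are counted, signs aside, the median is 0.5 kcal/mol for a reaction energy's shift and 0.4 kcal/mol for a difference's change, and 0.9 kcal/mol bounds the change in eight pairs out of ten; of 200 pairs with a lower member at B3LYP-D3(BJ)/def2-SVP, that member is still the lower at B3LYP-D3(BJ)/def2-TZVP in 189, the other one in none, and the call is too close in 11; this pair is one of the pairs counted for the class.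

For one more pair from the class, take the difference at B3LYP-D3(BJ)/def2-TZVP to be its value at B3LYP-D3(BJ)/def2-SVP: within 0.9 kcal/mol of that value eight times out of ten; the lower member stays the lower in 189 of 200 pairs that can be ranked; for a single reaction energy the median shift is 0.5 kcal/mol: above a difference's 0.4 kcal/mol, yet under twice that; agreement between the two settings is counted; the accuracy of either level is a separate matter.

In this pair the difference is the same to the tenth at both settings, within the rule's 0.9 kcal/mol; the ranking is the same both times: the 4-pyridyl member lies lower at B3LYP-D3(BJ)/def2-SVP and at B3LYP-D3(BJ)/def2-TZVP.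

How often such an estimate holds was counted on some computed cases of the class; for further cases it may hold less often.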